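I write the reaction down: `C/[C:7](C1OCCO1)=[S+:6]\[O-:4].CC(=O)[C:1]#[CH:5]>>CC(=O)[C:1]1=[CH:5][O:4][S:6][C@@:7]1(C)C1OCCO1`.

Two bonds have to be made: C7-C1 and O4-C5. C7-S6 drops to a single bond. C1-C5, the triple bond of the alkyne, ends as the double bond of the ring. I look at the sulfine partner next. S6 carries the formal plus charge and O4 the formal minus charge. C7 bears a methyl group and a ring with two oxygen atoms. Now the alkyne. C1 bears the acetyl group and C5 bears the one hydrogen. So the oxygen end of the sulfine goes to the hydrogen-bearing carbon, and C7 goes to the acetyl-bearing carbon. The product ring runs C1, C5, O4, S6, C7. That is five atoms, and the product has no formal charges left.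

The step drawn here, read from left to right, is a 1,3-dipolar cycloaddition of a sulfine (a thiocarbonyl oxide) to an alkyne.

At the saddle point the reacting atoms form a ring of five atoms. I take that saddle point and the minima on both sides as optimised at B3LYP-D3(BJ)/def2-SVP, in the gas phase. Every other level here is a single point on those structures. I leave the structures alone from now on. Two things are open. What does each other level do to the barrier? And how high does the barrier stand at each level?

Barriers are counted from the separated molecules; unless something else is named they are given in electronic energy, in the gas phase, at B3LYP-D3(BJ)/def2-SVP.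

Three single points are to be taken, one at a time. For the first, going from B3LYP-D3(BJ)/def2-SVP to M06-2X/6-31G(d)//B3LYP-D3(BJ)/def2-SVP, in electronic energy in the gas phase, raises the barrier, counted from the separated molecules, by 3.6 kcal/mol. For the second, with the basis set changed, going from B3LYP-D3(BJ)/def2-SVP to M06-2X/def2-TZVP//B3LYP-D3(BJ)/def2-SVP, in electronic energy in the gas phase, raises the barrier, counted from the separated molecules, by 12.6 kcal/mol. For the third, with the functional changed as well, going from B3LYP-D3(BJ)/def2-SVP to ωB97M-V/def2-TZVP//B3LYP-D3(BJ)/def2-SVP, in electronic energy in the gas phase, raises the barrier, counted from the separated molecules, by 12.8 kcal/mol.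

Now I want the barriers themselves, in the same order of levels. Keeping the structures of the saddle point and of the minima on both sides as B3LYP-D3(BJ)/def2-SVP gave them, the barrier in electronic energy above the separated molecules in the gas phase is 4.8 kcal/mol at B3LYP-D3(BJ)/def2-SVP, 8.4 kcal/mol at M06-2X/6-31G(d), 17.4 kcal/mol at M06-2X/def2-TZVP and 17.6 kcal/mol at ωB97M-V/def2-TZVP.

One question remains: how much energy separates the two ends of the step, with the open reactants on one side and the closed ring on the other? I start from the level of the structures, where the calculation finds a reaction energy in electronic energy between the separate, relaxed molecules of the two sides at B3LYP-D3(BJ)/def2-SVP in the gas phase that comes to -73.7 kcal/mol. Next comes a reaction energy in electronic energy between the separate, relaxed molecules of the two sides at M06-2X/6-31G(d)//B3LYP-D3(BJ)/def2-SVP in the gas phase that comes to -76.8 kcal/mol. The third entry is a reaction energy in electronic energy between the separate, relaxed molecules of the two sides at M06-2X/def2-TZVP//B3LYP-D3(BJ)/def2-SVP in the gas phase that comes to -60.1 kcal/mol. I close the row with a reaction energy in electronic energy between the separate, relaxed molecules of the two sides at ωB97M-V/def2-TZVP//B3LYP-D3(BJ)/def2-SVP in the gas phase that comes to -60.4 kcal/mol.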